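`Clc1ccc(-[c:3]2nc[cH:6][n:8][n:9]2)cc1.CCO[C:1]#[CH:4]`

Which of the bonds C3-C1, C6-C4, C3-N9 and N8-C6 have to be made, and which have to be broken? Read them off the reaction as drawn: `Clc1ccc(-[c:3]2nc[cH:6][n:8][n:9]2)cc1.CCO[C:1]#[CH:4]>>CCO[c:1]1[c:3](-c2ccc(Cl)cc2)nc[cH:6][cH:4]1.[N:8]#[N:9]`.

The step drawn here, read from left to right, is a Diels-Alder reaction of a triazine or pyridazine with an alkyne in which dinitrogen leaves in the same kinetic step. From the saddle point the path followed at this level leads down to the aromatic ring and dinitrogen and passes the bicyclic adduct's geometry without stopping at a minimum.

Start on the left side. What are you looking at? The molecule `Clc1ccc(-[c:3]2nc[cH:6][n:8][n:9]2)cc1` is a six-membered triazine ring: N8 and N9 are bonded to each other, N9 is bonded to C3, and N8 is bonded to C6. Its partner `[CH:4]#[C:1]OCC` is an alkyne, with a triple bond between C1 and C4.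

Now cross to the right side. What do you find there? The molecule `CCO[c:1]1[cH:4][cH:6]cn[c:3]1-c1ccc(Cl)cc1` is a pyridine, a six-membered ring with one nitrogen atom, and C1 and C4 are now neighbours in that ring. Beside it stands `[N:8]#[N:9]`, dinitrogen, built from N8 and N9 and drawn with a triple bond.

Which bonds are new? C3-C1 forms and C6-C4 forms, and both join a carbon of the triazine to a carbon of the alkyne. Which are gone? C3-N9 breaks and N8-C6 breaks, and these are the two bonds that held N8 and N9 in the ring.

And what sits at the four reacting carbons? You find a chlorophenyl group on C3, with its chlorine para to the bond to the ring. C1 carries an ethoxy group through its oxygen. C4 and C6 carry one hydrogen each. On the product side, the carbons bearing the chlorophenyl and ethoxy groups are ring neighbours, and the two carbons bearing hydrogen are ring neighbours as well.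

Only the level of the energy changes: the geometries are those of B3LYP-D3(BJ)/def2-SVP; the comparison is of electronic energies in the gas phase; by reaction energy is meant the difference between the separate, relaxed molecules of the two sides. This step's reaction energy is -99.7 kcal/mol at B3LYP/def2-SVP and -103.2 kcal/mol at B3LYP-D3(BJ)/def2-SVP; that is a shift of -3.5 kcal/mol. In this class, with 156 steps counted, the median shift is -3.9 kcal/mol and eight of ten fall between -5.6 kcal/mol and -2.8 kcal/mol; this step, one of those counted, lies inside that span. As to a further step of the class, take 3.9 kcal/mol off the value at B3LYP/def2-SVP, and the result estimates its reaction energy at B3LYP-D3(BJ)/def2-SVP, usually to within 1.7 kcal/mol (how far the span above reaches from its median); such a margin covers the move from one level to the other and says nothing of the error left at the second. This step by the rule: -99.7 kcal/mol less 3.9 kcal/mol comes to -103.6 kcal/mol, against -103.2 kcal/mol at B3LYP-D3(BJ)/def2-SVP; 0.4 kcal/mol apart, inside the margin.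

How often such an estimate holds was counted on some computed cases of the class; for further cases it may hold less often.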